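Start with what is drawn. In `Fc1ccc([N:7]=[N+:6]=[N-:1])cc1` the nitrogen N7 carries a ring with a fluorine opposite the azide, N6 bears the formal positive charge and the end nitrogen N1 the negative one. In `C[C:4](C)=[CH2:8]` the carbon C4 holds two methyl groups, while C8 is a plain methylene end. The product `C[C:4]1(C)[N:7](c2ccc(F)cc2)[N:6]=[N:1][CH2:8]1` has a new ring of five atoms. N7-C4 forms and N1-C8 forms, and C4-C8 and N6-N7 each drop to a single bond.

The forecaster reasoned that the alkene has nothing on it to help the azide along. It expected that bending the azide and pulling the alkene carbons out of their flat shape would cost a good deal of energy. The meeting of two methyl groups with the nitrogen that bears the ring should, in the forecaster's view, add to the cost. For the reaction energy the forecaster argued that two new single bonds would replace weaker bonding in both partners. It thought that the ring formed would give back some of that profit.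

Now to energies, and first to the convention: the level is ωB97M-V/def2-TZVP//B3LYP-D3(BJ)/def2-SVP in the gas phase and the energies are given in electronic energy, unless something else is named; a barrier is counted from the separated molecules. For this saddle point the calculation finds a barrier of 19.9 kcal/mol in electronic energy above the separated molecules at ωB97M-V/def2-TZVP//B3LYP-D3(BJ)/def2-SVP in the gas phase. The blind forecast of 25.0 kcal/mol for the barrier in electronic energy above the separated molecules at ωB97M-V/def2-TZVP//B3LYP-D3(BJ)/def2-SVP in the gas phase was 5.1 kcal/mol too high. Across the whole step there is a reaction energy in electronic energy between the separate, relaxed molecules of the two sides at ωB97M-V/def2-TZVP//B3LYP-D3(BJ)/def2-SVP in the gas phase that comes to -29.2 kcal/mol. On that count, the blind forecast of -26.0 kcal/mol for the reaction energy in electronic energy between the separate, relaxed molecules of the two sides at ωB97M-V/def2-TZVP//B3LYP-D3(BJ)/def2-SVP in the gas phase was 3.2 kcal/mol too high.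

The same saddle point can be quoted in other kinds of energy. With the vibrations' ground level included one gets a barrier of 21.0 kcal/mol in electronic energy with zero-point energy above the separated molecules at ωB97M-V/def2-TZVP//B3LYP-D3(BJ)/def2-SVP in the gas phase. Next comes a barrier of 20.4 kcal/mol in enthalpy above the separated molecules at ωB97M-V/def2-TZVP//B3LYP-D3(BJ)/def2-SVP in the gas phase. The step to free energy yields a barrier of 33.1 kcal/mol in free energy (harmonic, 1 atm) above the separated molecules at ωB97M-V/def2-TZVP//B3LYP-D3(BJ)/def2-SVP in the gas phase. Soft vibrations can be handled in another way. After Grimme, each vibration's entropy is placed between that of a harmonic oscillator and that of a free rotor, closer to the rotor the softer the vibration is, while zero-point energy and enthalpy stay harmonic. Treated so, the result is a barrier of 33.9 kcal/mol in free energy (low modes after Grimme, 1 atm) above the separated molecules at ωB97M-V/def2-TZVP//B3LYP-D3(BJ)/def2-SVP in the gas phase. Changing the standard state as well leads to a barrier of 32.0 kcal/mol in free energy (low modes after Grimme, 1 M) above the separated molecules at ωB97M-V/def2-TZVP//B3LYP-D3(BJ)/def2-SVP in the gas phase.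

There remains the starting point of the count. The two partners can form a complex on their way in, and from there the calculation has a barrier of 25.3 kcal/mol in electronic energy above the complex of the two partners at ωB97M-V/def2-TZVP//B3LYP-D3(BJ)/def2-SVP in the gas phase. With the soft vibrations treated after Grimme, the same zero yields a barrier of 27.1 kcal/mol in free energy (low modes after Grimme, 1 atm) above the complex of the two partners at ωB97M-V/def2-TZVP//B3LYP-D3(BJ)/def2-SVP in the gas phase.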